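`C[C:9](=[O:2])/[CH:4]=[C:5](/Oc1ccccc1)[CH3:7]`

Reading the drawing: the carbonyl carbon C9 of `C[C:9](=[O:2])/[CH:4]=[C:5](\[CH3:7])Oc1ccccc1` carries a methyl group and O2, and its neighbour C4 carries one hydrogen and is double-bonded to C5. C5 carries the phenoxy group and the methyl carbon C7, and H7 is one of the three hydrogens on C7. That makes the reactant an enone with the phenoxy group on its beta carbon, C5. The whole change as drawn is `C[C:9](=[O:2])/[CH:4]=[C:5](/Oc1ccccc1)[CH3:7]>>C/[C:9]([OH:2])=[CH:4]/[C:5](Oc1ccccc1)=[CH2:7]`. As drawn, from left to right, this step is a [1,5] sigmatropic shift of hydrogen from a methyl group, cis to the carbonyl group, to the oxygen of an enone or enal, giving a dienol.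

Note to self, the bookkeeping: H7-C7 breaks and H7-O2 forms. O2 and C7 are the two ends of one chain, with C9, C4 and C5 between them, and the bonds of that chain are redrawn: C9-O2 drops to a single bond, C4-C9 rises to a double bond, C5-C4 drops to a single bond and C7-C5 rises to a double bond. In `[CH2:7]=[C:5](/[CH:4]=[C:9](/C)[OH:2])Oc1ccccc1`, O2 bears the former H7 as a hydroxyl group on the enol carbon C9, and C7 is a terminal methylene carbon with two hydrogens.

The geometries come from B3LYP-D3(BJ)/def2-SVP; the barriers, electronic energies in the gas phase, count from the reactant at its lowest located minimum. This step's barrier is 26.9 kcal/mol at B3LYP-D3(BJ)/def2-SVP and 29.0 kcal/mol at ωB97M-V/def2-TZVP: it moves by +2.1 kcal/mol. In its class the 225 steps computed alike have a median move of +2.9 kcal/mol; eight of ten of those steps lie between +2.1 kcal/mol and +3.7 kcal/mol: this step lies at the lower edge of that span. The ωB97M-V/def2-TZVP barrier of a next step computed alike is estimated from its B3LYP-D3(BJ)/def2-SVP barrier by adding the class's median, and 0.8 kcal/mol is the allowance: of the steps counted, eight of ten or more bear that out. If nothing is added, this step's barrier at B3LYP-D3(BJ)/def2-SVP is 2.1 kcal/mol off the one at ωB97M-V/def2-TZVP; after the median is added the sum, 29.8 kcal/mol, stands 0.8 kcal/mol away, within the allowance. This step belongs to the 225 steps counted.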